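`C[C@H](C1CC1)[c:9]1[n:7][s:1][c:4](=O)[o:3]1>>C[C@H](C1CC1)[C:9]#[N+:7][S-:1].O=[C:4]=[O:3]`

`C[C@@H](C(=O)C(F)(F)F)[c:9]1[n:7][s:1][c:4](=O)[o:3]1>>C[C@@H](C(=O)C(F)(F)F)[C:9]#[N+:7][S-:1].O=[C:4]=[O:3]`

Each of the two reactions drawn here, read from left to right, is a loss of carbon dioxide from a 1,3,4-oxathiazol-2-one to a nitrile sulfide.

The single change between the two structures is one group in the side chain: a cyclopropyl ring in the cyclopropyl member, and a trifluoroacetyl group, a ketone carbonyl bearing a trifluoromethyl group, in the trifluoroacetyl member. Each reactant is built on a five-membered ring of two carbons, one oxygen, one sulfur and one nitrogen. In both members C9 is bonded to N7 and O3, S1 to N7 and C4, and C4 to O3. C4 also carries a carbonyl oxygen outside the ring, and C9 carries the side chain. The unlabelled side-chain carbon bonded to C9 bears a methyl group, a hydrogen and the changed group. The changed group stands two bonds from C9, on no atom that loses a bond but on a neighbour of one. Two bonds break, C9-O3 and S1-C4, and no bond forms. C4 departs with O3 and the carbonyl oxygen as carbon dioxide, in which C4-O3 is drawn as a double bond. The other product keeps the side chain and is a nitrile sulfide: C9-N7 is drawn as a triple bond, N7 has a formal positive charge, and the terminal S1 has a formal negative charge.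

Either member's barrier starts from the reactant at its lowest located minimum; one set of geometries, from B3LYP-D3(BJ)/def2-SVP, serves both kinds of energy, and the harmonic frequencies come from there too; two barriers that lie 1.0 kcal/mol or less apart count as too close to call; the level and the medium stay the same throughout: B3LYP-D3(BJ)/def2-SVP, in the gas phase; 298.15 K and 1 atm, ideal gas, are the conditions of the free energies.

For the cyclopropyl member the barrier in electronic energy is 32.5 kcal/mol, for the trifluoroacetyl member it is 34.6 kcal/mol: the cyclopropyl member has the lower barrier, by 2.1 kcal/mol.

In free energy, the cyclopropyl member has a barrier of 29.8 kcal/mol and the trifluoroacetyl member one of 31.5 kcal/mol, a gap of 1.7 kcal/mol with the cyclopropyl member as the lower.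

Going from electronic energy to free energy, the barrier of the cyclopropyl member moves by -2.7 kcal/mol, that of the trifluoroacetyl member by -3.1 kcal/mol; with its sign, as the trifluoroacetyl member's barrier less the cyclopropyl member's, the gap reads +2.1 kcal/mol and then +1.7 kcal/mol: a move of 0.4 kcal/mol.

With 189 pairs of 157 reactions of this class counted, a single barrier moves by a median of 3.3 kcal/mol, the gap of a pair by a median of 0.2 kcal/mol, signs left aside; eight of ten gaps stay within 0.5 kcal/mol; 73 of the pairs have a gap that is called in electronic energy: in free energy the order is kept in 64 of these, turned round in none and too close to call in 9; this pair is one of those counted.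

When a further pair of the class is taken up, the gap in free energy is estimated as the gap in electronic energy, plus or minus 0.5 kcal/mol in eight cases of ten; the barriers themselves move at least twice as far: 3.3 kcal/mol in the median against 0.2 kcal/mol; none of these numbers says how accurate the harmonic treatment is.

This pair's gap moves by 0.4 kcal/mol, within the allowance of 0.5 kcal/mol; the cyclopropyl member has the lower barrier in electronic energy and in free energy alike: the order holds.

How often such an estimate holds was counted on some computed cases of the class; for further cases it may hold less often.

Outside that comparison, on the same geometries, the more reliable ωB97M-V/def2-TZVP gives electronic barriers of 39.0 kcal/mol for the cyclopropyl member and 42.0 kcal/mol for the trifluoroacetyl member.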